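Start with the drawing: `C[C:1]#[N+:4][CH2-:8].COC(=O)C[C:5]#[C:7]C>>COC(=O)C[C:5]1=[C:7](C)[C:1](C)=[N:4][CH2:8]1`. On the ylide, C1 carries a methyl group, N4 stands next to it with the formal positive charge, and C8 is a bare methylene end with the formal negative charge. On the alkyne, C7 carries a methyl group, while C5 carries a methylene that leads on to the methyl ester. Two bonds form, C1-C7 and C8-C5. The product as drawn has a five-membered ring.

As drawn, from left to right, this step is a 1,3-dipolar cycloaddition of a nitrile ylide to an alkyne.

The forecaster reasoned that this ylide would need little energy to bend into shape, and that its orbital gap to the alkyne would be narrow. The forecaster reasoned that the barrier should stay low on that account, and that the plain alkyne and the methyl on C1 should add a small cost. It expected a large release of energy since a high-energy ylide and an alkyne would become a ring with two new sigma bonds.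

To put numbers on this, unless something else is named, an energy here is an electronic energy at ωB97M-V/def2-TZVP on geometries from B3LYP-D3(BJ)/def2-SVP in the gas phase and a barrier is counted from the separated molecules. The calculation places at the saddle point a barrier that comes to 10.3 kcal/mol above the separated molecules, in electronic energy at ωB97M-V/def2-TZVP//B3LYP-D3(BJ)/def2-SVP in the gas phase. The blind forecast of 9.0 kcal/mol for the barrier in electronic energy above the separated molecules at ωB97M-V/def2-TZVP//B3LYP-D3(BJ)/def2-SVP in the gas phase was 1.3 kcal/mol too low, which counts as a hit.

That figure is only the first kind of energy. Zero-point energy comes next, with a barrier that comes to 11.3 kcal/mol above the separated molecules, in electronic energy with zero-point energy at ωB97M-V/def2-TZVP//B3LYP-D3(BJ)/def2-SVP in the gas phase. Enthalpy brings a barrier that comes to 11.0 kcal/mol above the separated molecules, in enthalpy at ωB97M-V/def2-TZVP//B3LYP-D3(BJ)/def2-SVP in the gas phase.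

The free energy of activation is the gap in free energy between the saddle point and the starting molecules, the quantity that enters a rate.

Here the calculation has a barrier that comes to 23.1 kcal/mol above the separated molecules, in free energy (harmonic, 1 atm) at ωB97M-V/def2-TZVP//B3LYP-D3(BJ)/def2-SVP in the gas phase. A change of standard state yields a barrier that comes to 21.2 kcal/mol above the separated molecules, in free energy (harmonic, 1 M) at ωB97M-V/def2-TZVP//B3LYP-D3(BJ)/def2-SVP in the gas phase. The treatment of low modes yields a barrier that comes to 23.9 kcal/mol above the separated molecules, in free energy (low modes after Grimme, 1 atm) at ωB97M-V/def2-TZVP//B3LYP-D3(BJ)/def2-SVP in the gas phase.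

Now the method itself. Level after level on the same structures (the saddle point and the minima on both sides, from B3LYP-D3(BJ)/def2-SVP), the barrier in electronic energy above the separated molecules in the gas phase reads 7.9 kcal/mol at B3LYP-D3(BJ)/def2-SVP, 6.2 kcal/mol at B3LYP-D3(BJ)/6-31G(d), 8.3 kcal/mol at PBE0-D3(BJ)/def2-TZVP and 10.3 kcal/mol at ωB97M-V/def2-TZVP.

Solvent comes in last. Going from the gas phase to the SMD (solvation model based on density) continuum model of toluene at B3LYP-D3(BJ)/def2-SVP, in electronic energy, raises the barrier, counted from the separated molecules, by 1.9 kcal/mol. Going from the gas phase to the SMD (solvation model based on density) continuum model of acetonitrile at B3LYP-D3(BJ)/def2-SVP, in electronic energy, raises the barrier, counted from the separated molecules, by 2.6 kcal/mol.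

Where does the step lead? The path ends with a reaction energy of -91.3 kcal/mol between the minima at the two ends of the path, in electronic energy at ωB97M-V/def2-TZVP//B3LYP-D3(BJ)/def2-SVP in the gas phase. The separated molecules give a reaction energy of -96.7 kcal/mol between the separate, relaxed molecules of the two sides, in electronic energy at ωB97M-V/def2-TZVP//B3LYP-D3(BJ)/def2-SVP in the gas phase. The blind forecast of -75.0 kcal/mol for the reaction energy in electronic energy between the separate, relaxed molecules of the two sides at ωB97M-V/def2-TZVP//B3LYP-D3(BJ)/def2-SVP in the gas phase was 21.7 kcal/mol too high.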